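In `COC(OC)[C:8]1=[CH:9][CH:4]=[CH:6][C@@H:5]1[B:3](C)C>>COC(OC)[C@@:8]1([B:3](C)C)[CH:9]=[CH:4][CH:6]=[CH:5]1`, the bond that has to be made is B3-C8 and the bond that has to be broken is B3-C5. Both belong to one boron atom, B3, which carries two methyl groups on either side of the arrow. The five-membered carbon ring keeps all its atoms: C8, C9, C4, C6 and C5 stand in that sequence around it, with C5 joined directly to C8. On the left, C5 is the one saturated ring carbon, holding B3 and a hydrogen atom, while C8 carries the dimethoxymethyl group and the double bonds are C8-C9 and C4-C6. On the right, C8 holds both the dimethoxymethyl group and B3, and C5 keeps its hydrogen atom. The boron atom therefore passes between two neighbouring ring carbons.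

The rest of the ring can be worked out by counting bonds. C8 takes on a new bond to boron, so C8-C9 drops to a single bond. C5 gives up its bond to boron, so C5-C6 rises to a double bond. That leaves C6 and C9 to be settled: C4-C6 drops to a single bond and C9-C4 rises to a double bond. The ring holds two double bonds on each side of the arrow, no atom bears a formal charge in either structure, and no bond of the dimethoxymethyl group changes. How high is the barrier to this passage of boron from C5 to C8?

Energies are electronic, at B3LYP-D3(BJ)/def2-SVP; the barrier is counted from the minimum at the reactant end of the path; each number in a solvent rests on single points at the gas-phase geometries and is set against the gas phase; 0.5 kcal/mol or less counts as about the same. The calculation finds a barrier of 6.2 kcal/mol in the gas phase. The conductor-like model raises the barrier by 0.1 kcal/mol in acetonitrile and leaves it unchanged to the tenth of a kcal/mol in toluene: both count as about the same as in the gas phase. SMD raises the barrier by 0.2 kcal/mol in acetonitrile and leaves it unchanged to the tenth of a kcal/mol in toluene: both count as about the same as in the gas phase. The conductor-like model and SMD lie within 0.5 kcal/mol of each other in the barrier, for each solvent. By charge is meant the IAO charge. The labelled atoms are the boron atom B3 and the ring carbons C4, C5, C6, C8 and C9, and the bonds that change at them are B3-C8, which forms, B3-C5, which breaks, C5-C6 and C9-C4, which rise to double bonds, and C8-C9 and C4-C6, which drop to single bonds. Signs aside, the labelled atoms bear 0.11 e less charge at the transition state than at the reactant end of the path. In every 100 steps computed alike whose labelled atoms bear over 0.10 e less charge, signs aside, at the transition state, acetonitrile in the conductor-like model lowers the barrier in 31, raises it in 34 and leaves it about the same in 35: this step belongs to the 35 with about the same barrier; in SMD acetonitrile leaves this step's barrier about the same.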